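Take `[CH3:8][OH:3].Fc1cc(F)cc(C[CH:6]=[O:9])c1>>[CH2:8]=[O:3].Fc1cc(F)cc(C[CH2:6][OH:9])c1` and look at what sits on the reacting atoms. On the left, C8 is the carbon of methanol, `[CH3:8][OH:3]`: it bears three hydrogens, H8 among them, and the hydroxyl oxygen O3, which carries H3. Its partner is the aldehyde `[O:9]=[CH:6]Cc1cc(F)cc(F)c1`, where C6 bears one hydrogen, a double bond to O9 and a methylene group. That methylene links C6 to a benzene ring with a fluorine atom at each of the two positions meta to the ring carbon that holds the methylene. The step drawn here, read from left to right, is an uncatalysed transfer of two hydrogens from an alcohol to a carbonyl group.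

The two hydrogens leave methanol from two different atoms: H8 from carbon C8 and H3 from oxygen O3. The aldehyde takes them up on two different atoms as well. H8 goes to the carbonyl carbon C6, and H3 goes to the carbonyl oxygen O9. The bond H8-C8 breaks and the new bond H8-C6 forms. The bond O3-H3 breaks and the new bond H3-O9 forms. C8-O3 rises to a double bond, and C6-O9 drops to a single bond. The methylene link and the two ring fluorines stand unchanged on both sides of the drawing. On the right are formaldehyde, `[CH2:8]=[O:3]`, and the primary alcohol `[OH:9][CH2:6]Cc1cc(F)cc(F)c1`, in which C6 now bears the former H8 and O9 now bears the former H3.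

Electronic energies in the gas phase, barriers from the separated molecules; both levels on geometries from B3LYP-D3(BJ)/def2-SVP. The barrier of this step: 19.6 kcal/mol at B3LYP-D3(BJ)/def2-SVP; 25.4 kcal/mol at B3LYP-D3(BJ)/def2-TZVP; the move, +5.8 kcal/mol. Among the 51 steps of its class computed alike the median move is +5.4 kcal/mol; between +4.7 kcal/mol and +6.1 kcal/mol lie eight of ten: this step lies inside that span. Add the class's median to a barrier at B3LYP-D3(BJ)/def2-SVP: in eight of ten or more of these steps the sum lay within 0.7 kcal/mol of the barrier at B3LYP-D3(BJ)/def2-TZVP; on a next step of the class allow for as much. For this step the sum is 25.0 kcal/mol and the barrier at B3LYP-D3(BJ)/def2-TZVP 25.4 kcal/mol: 0.4 kcal/mol apart, within the allowance; without the median added the miss is 5.8 kcal/mol; this step is one of the 51 steps counted.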